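Which bonds have to be made and broken in `C=CC[N+:1](=[CH2:8])[O-:2].O=C[CH:9]=[CH2:6]>>C=CC[N:1]1[CH2:8][CH2:6][C@H:9](C=O)[O:2]1`, and where does the barrier of this step stand between two kinds of calculation and among the steps of its class?

As drawn, from left to right, this step is a 1,3-dipolar cycloaddition of a nitrone to an alkene.

Two bonds have to be made, C8-C6 and O2-C9. As drawn, no bond breaks outright: C8-N1 drops to a single bond, and C6-C9 drops to a single bond.

The nitrone `C=CC[N+:1](=[CH2:8])[O-:2]` has its reacting atoms in the unit C8, N1, O2. N1 bears the formal positive charge, is double-bonded to the methylene carbon C8 and singly bonded to O2, and O2 bears the formal negative charge. The third substituent on N1 is an allyl group, whose carbon-carbon double bond takes no part in the bonds that change.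

The alkene `[CH2:6]=[CH:9]C=O` is acrolein. Its double bond joins C6, a terminal methylene carbon, to C9, which bears one hydrogen and a formyl group. The pairing of the ends as drawn is therefore methylene carbon C8 with methylene carbon C6, and O2 with the formyl-bearing C9.

In `C=CC[N:1]1[CH2:8][CH2:6][C@H:9](C=O)[O:2]1` the new bonds close a five-membered ring that runs N1, C8, C6, C9, O2 and back to N1. The formal charges are gone: N1 is a neutral ring nitrogen that still bears the allyl group, and C9 is a stereocentre, drawn in one configuration, bearing hydrogen, the formyl group and O2.

Counted from the complex of the two partners: electronic energies, gas phase, geometries from B3LYP-D3(BJ)/def2-SVP throughout. From the separated molecules this step's barrier at B3LYP-D3(BJ)/def2-SVP reads -1.1 kcal/mol: the minus sign means that the saddle point lies below them; they first bind to a complex 9.4 kcal/mol below them, and from that complex the barriers here are counted. The depth of the complex is no sharp number here: in a double-zeta basis close partners borrow each other's basis functions, and that lowers both the complex and the transition state by a few kcal/mol against the separated molecules. At B3LYP-D3(BJ)/def2-SVP this step's barrier is 8.3 kcal/mol, at ωB97M-V/def2-TZVP 12.5 kcal/mol: a move by +4.2 kcal/mol. Eight of ten of the 386 steps of its class computed alike show a move between +1.4 kcal/mol and +4.1 kcal/mol, with a median of +2.8 kcal/mol: this step lies over the upper end of that span. What to allow for on a next step of this class computed alike: 1.4 kcal/mol around the barrier at B3LYP-D3(BJ)/def2-SVP with the class's median added, as in eight of ten or more of these steps. On this step itself 8.3 kcal/mol with the median added gives 11.1 kcal/mol, 1.4 kcal/mol from the 12.5 kcal/mol at ωB97M-V/def2-TZVP: within that allowance; the allowance is the longer of the span's two sides, so a step beyond the span's nearer end can still lie within the allowance; without the median added the miss is 4.2 kcal/mol; this step is one of the 386 steps counted.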